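The ring in which the bonds change is the ring of the reacting atoms at the saddle point of this step, `Clc1ccc([CH:1]=[N+:8]=[N-:4])cc1.C[C:2]#[C:6]CO>>C[C:2]1=[C:6](CO)[C@H:1](c2ccc(Cl)cc2)[N:8]=[N:4]1`. It has five atoms: C1, N8 and N4 come from the diazo compound, C2 and C6 from the alkyne.

The step drawn here, read from left to right, is a 1,3-dipolar cycloaddition of a diazo compound to an alkyne.

What do the structures carry into the step? C1 bears a hydrogen and the para-chlorophenyl ring and is bonded to N8, and N8 is bonded to the terminal N4. In the alkyne, C2 bears a methyl group and C6 a hydroxymethyl group.

Which bonds have to change? C1-C6 forms and N4-C2 forms, so the two ends of the three-atom chain close onto the two alkyne carbons. C1-N8 drops to a single bond. C6-C2 is drawn triple on the left and double on the right. The product's ring, as drawn, holds five atoms, with one double bond between the two nitrogens and one between the two former alkyne carbons.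

Where was the saddle point located? It was optimised, along with the minima on both sides, at B3LYP-D3(BJ)/def2-SVP in the gas phase. The levels M06-2X/6-311+G(d,p) and M06-2X/def2-TZVP enter as single points on those structures. Unless something else is named, barriers are counted from the separated molecules and given in electronic energy, in the gas phase, at B3LYP-D3(BJ)/def2-SVP.

What does the move to M06-2X/6-311+G(d,p) do to the barrier? The calculation finds that, in electronic energy in the gas phase, the change from B3LYP-D3(BJ)/def2-SVP to M06-2X/6-311+G(d,p)//B3LYP-D3(BJ)/def2-SVP raises the barrier, counted from the separated molecules, by 4.1 kcal/mol.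

And the move to M06-2X/def2-TZVP? For this second single point, in electronic energy in the gas phase, the change from B3LYP-D3(BJ)/def2-SVP to M06-2X/def2-TZVP//B3LYP-D3(BJ)/def2-SVP raises the barrier, counted from the separated molecules, by 6.9 kcal/mol.

How high, then, is the barrier itself at each level? In the computed energies, with the saddle point and the minima on both sides kept as optimised at B3LYP-D3(BJ)/def2-SVP, the barrier in electronic energy above the separated molecules in the gas phase comes to 10.1 kcal/mol at B3LYP-D3(BJ)/def2-SVP, 14.2 kcal/mol at M06-2X/6-311+G(d,p) and 17.0 kcal/mol at M06-2X/def2-TZVP.

One question is left: how much energy does the whole step release from left to right? The calculation gives a -51.2 kcal/mol reaction energy at B3LYP-D3(BJ)/def2-SVP in the gas phase, in electronic energy, between the separate, relaxed molecules of the two sides. Next comes a -51.5 kcal/mol reaction energy at M06-2X/6-311+G(d,p)//B3LYP-D3(BJ)/def2-SVP in the gas phase, in electronic energy, between the separate, relaxed molecules of the two sides. The last single point yields a -48.0 kcal/mol reaction energy at M06-2X/def2-TZVP//B3LYP-D3(BJ)/def2-SVP in the gas phase, in electronic energy, between the separate, relaxed molecules of the two sides.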